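`Br[c:2]1o[cH:8][cH:3][cH:9]1.C[C:7](C=O)=[CH2:1]`

Bromine sits on C2 and hydrogen on C8, the two ring carbons bonded to oxygen in `Br[c:2]1o[cH:8][cH:3][cH:9]1`; a methyl group and a formyl group sit on C7, and two hydrogens on C1, in `C[C:7](C=O)=[CH2:1]`; the product side is `C[C@:7]1(C=O)[C@@H:8]2O[C@@:2](Br)([CH:9]=[CH:3]2)[CH2:1]1`. As drawn, from left to right, this step is a Diels-Alder reaction. The first reactant is a furan, a ring of five atoms with one oxygen, drawn with double bonds between C2 and C9 and between C3 and C8. The second reactant, methacrolein, is an unsaturated aldehyde whose carbon-carbon double bond joins C7 to the methylene end C1. The product is a bicyclic ether: C2, C1, C7, C8, C3 and C9 make up a carbocycle of six atoms, and the oxygen bridges C2 and C8. Two bonds are new. C2-C1 forms between the bromine-bearing carbon and the methylene end, and C8-C7 forms between the ring carbon bearing hydrogen and the carbon bearing the methyl and formyl groups. C1-C7 drops to a single bond, C2-C9 drops to a single bond, and C3-C8 drops to a single bond. C9-C3 rises to a double bond. Reaction energies are differences between the separate, relaxed molecules of the two sides; the comparison is of electronic energies in the gas phase; the two levels differ in how the energy is computed, not in the structures: the geometries are those of B3LYP-D3(BJ)/def2-SVP. This step's reaction energy reads -7.8 kcal/mol at B3LYP-D3(BJ)/def2-SVP and -3.1 kcal/mol at B3LYP-D3(BJ)/def2-TZVP: the reaction energy shifts by +4.7 kcal/mol. Over 4,069 counted steps of this class, the shift has a median of +7.6 kcal/mol, eight of ten from +5.0 kcal/mol to +8.9 kcal/mol; this step, one of those counted, lies under that span. On a further step of the class, its reaction energy at B3LYP-D3(BJ)/def2-SVP plus 7.6 kcal/mol stands for the one at B3LYP-D3(BJ)/def2-TZVP, allowing 2.6 kcal/mol, that span's farthest reach from its median; the margin tells how well the one level can stand in for the other in this class, not how accurate either is. On this step: -7.8 kcal/mol plus 7.6 kcal/mol gives -0.2 kcal/mol; the calculation at B3LYP-D3(BJ)/def2-TZVP has -3.1 kcal/mol, a gap of 2.9 kcal/mol, outside the margin. With the geometries unchanged, a better level, ωB97M-V/def2-TZVP, gives this step a reaction energy of -13.1 kcal/mol.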